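Which bonds have to be made and broken in `CCC(=O)[C:2](=[O:4])[C@@H:5](C)[Si:6](C)(C)C>>CCC(=O)/[C:2]([O:4][Si:6](C)(C)C)=[CH:5]\C`? Si6-O4 forms and Si6-C5 breaks. Two further bonds change their order: C5-C2 rises to a double bond, and C2-O4 drops to a single bond. The step drawn here, read from left to right, is a 1,3-shift of a silyl group from carbon to oxygen.

What are you looking at on the left? Read along the chain of the reactant: an ethyl group, a carbonyl carbon, then C2 with its double bond to O4, then C5. You therefore have two carbonyl groups joined directly to each other, and only the one at C2 takes part in the bond changes. C5 bears a hydrogen, a methyl group and Si6, and with C2 as its fourth neighbour it is a stereocentre as drawn. Si6 bears three methyl groups, which makes it the silicon of a trimethylsilyl group.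

And on the right? O4 now joins C2 to Si6, and the double bond runs from C2 to C5. The product is a silyl enol ether. C5 keeps its hydrogen and its methyl group, but it has lost the silicon and is no longer a stereocentre. Si6 keeps its three methyl groups. C2 still bears the neighbouring carbonyl group with its ethyl group, and that carbonyl group is drawn the same on both sides.

How many molecules are involved? Just one: the reactant and the product are isomers, with the same atoms on both sides, and neither structure carries a formal charge. Which atoms should you keep your eye on? There are four: Si6, O4, C2 and C5. The silicon starts on C5 and ends on O4, while C2 stands between those two atoms throughout, bonded to both of them in both structures.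

How far a bond has come means the share that it has made of its change in Wiberg bond order between the path's two ends; energies are electronic, at B3LYP-D3(BJ)/def2-SVP, in the gas phase, counted from the minimum at the reactant end of the path. The barrier comes to 31.8 kcal/mol, the reaction energy to -13.7 kcal/mol. The saddle point in numbers: Si6-O4 2.03 Å (bond order 0.37) and Si6-C5 2.29 Å (bond order 0.35). There the two forming and breaking bonds have come 51% of their way on the mean; in its class, 136 steps computed alike, the median is 54% and eight of ten lie between 52% and 55%: this step lies at the lower edge of that span, within a point of its end. These steps split at their median reaction energy, -7.9 kcal/mol: the more downhill half has its saddle points at a median of 53%, the other half at 54%: within a point of each other: in this class the two halves do not part; this step is of the more downhill half. Three classes, computed alike and ordered by their median reaction energies, each with that median and, behind it, the median of how far the bonds have come at its saddle points: 55 steps of the kind a 1,3-dipolar cycloaddition of a nitrile sulfide to a nitrile: -51.7 kcal/mol, 20%; 450 steps of the kind a 1,3-dipolar cycloaddition of a sulfine (a thiocarbonyl oxide) to an alkene: -32.0 kcal/mol, 37%; this step's own class, 136 steps: -7.9 kcal/mol, 54%. Eight of ten or more of the steps of this step's class keep within 2 points of its median; allow for as much on a next step of the class. At the more reliable ωB97M-V/def2-TZVP the median reaction energy for the 1,3-dipolar cycloaddition of a sulfine to an alkene would be about -28 kcal/mol in place of -32.0 kcal/mol.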